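`Fc1ccc([C:4]#[N+:8][CH2-:3])cc1.C[C:2]#[C:9]c1ccoc1`

You have two bonds to make here, C4-C2 and C3-C9, and the drawing shows both: `Fc1ccc([C:4]#[N+:8][CH2-:3])cc1.C[C:2]#[C:9]c1ccoc1>>C[C:2]1=[C:9](c2ccoc2)[CH2:3][N:8]=[C:4]1c1ccc(F)cc1`. Nothing has to break outright. C2-C9 is a triple bond on the left and a double bond on the right, and so is C4-N8. The product carries a new five-membered ring. The step drawn here, read from left to right, is a 1,3-dipolar cycloaddition of a nitrile ylide to an alkyne.

So how high is the barrier of this step? And when somebody quotes that barrier, which number do they mean? Do zero-point energy, enthalpy and free energy tell you one height or several? What do the level of theory and the medium do to it?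

Start by fixing the convention: unless something else is named, an energy here is an electronic energy at ωB97M-V/def2-TZVP on geometries from B3LYP-D3(BJ)/def2-SVP in the gas phase, and a barrier is counted from the separated molecules. The calculation gives a barrier in electronic energy above the separated molecules at ωB97M-V/def2-TZVP//B3LYP-D3(BJ)/def2-SVP in the gas phase that comes to 11.2 kcal/mol. Now walk through the kinds of energy, one at a time.

Take zero-point energy on board and you have a barrier in electronic energy with zero-point energy above the separated molecules at ωB97M-V/def2-TZVP//B3LYP-D3(BJ)/def2-SVP in the gas phase that comes to 12.1 kcal/mol. What does enthalpy give? You get a barrier in enthalpy above the separated molecules at ωB97M-V/def2-TZVP//B3LYP-D3(BJ)/def2-SVP in the gas phase that comes to 11.8 kcal/mol. And free energy? Here you meet a barrier in free energy (harmonic, 1 atm) above the separated molecules at ωB97M-V/def2-TZVP//B3LYP-D3(BJ)/def2-SVP in the gas phase that comes to 25.7 kcal/mol. The treatment of low modes after Grimme puts each vibration's entropy between that of a harmonic oscillator and that of a free rotor, closer to the rotor the softer the vibration, while zero-point energy and enthalpy stay harmonic. With that treatment you arrive at a barrier in free energy (low modes after Grimme, 1 atm) above the separated molecules at ωB97M-V/def2-TZVP//B3LYP-D3(BJ)/def2-SVP in the gas phase that comes to 26.5 kcal/mol. Then comes the standard state, where the calculation offers a barrier in free energy (harmonic, 1 M) above the separated molecules at ωB97M-V/def2-TZVP//B3LYP-D3(BJ)/def2-SVP in the gas phase that comes to 23.8 kcal/mol and a barrier in free energy (low modes after Grimme, 1 M) above the separated molecules at ωB97M-V/def2-TZVP//B3LYP-D3(BJ)/def2-SVP in the gas phase that comes to 24.6 kcal/mol.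

How does the level of theory enter? On the geometries optimised at B3LYP-D3(BJ)/def2-SVP, the saddle point's and those of the minima on both sides, the barrier in electronic energy above the separated molecules in the gas phase comes to 8.4 kcal/mol at B3LYP-D3(BJ)/def2-SVP, 14.5 kcal/mol at B3LYP/6-31G(d), 12.2 kcal/mol at M06-2X/def2-TZVP, 10.9 kcal/mol at ωB97X-D/def2-SVP and 11.2 kcal/mol at ωB97M-V/def2-TZVP. Counted against the level of the geometries, going from B3LYP-D3(BJ)/def2-SVP to B3LYP/6-31G(d)//B3LYP-D3(BJ)/def2-SVP, in electronic energy in the gas phase, raises the barrier, counted from the separated molecules, by 6.1 kcal/mol. Likewise, going from B3LYP-D3(BJ)/def2-SVP to M06-2X/def2-TZVP//B3LYP-D3(BJ)/def2-SVP, in electronic energy in the gas phase, raises the barrier, counted from the separated molecules, by 3.8 kcal/mol, and going from B3LYP-D3(BJ)/def2-SVP to ωB97X-D/def2-SVP//B3LYP-D3(BJ)/def2-SVP, in electronic energy in the gas phase, raises the barrier, counted from the separated molecules, by 2.5 kcal/mol.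

Last, the surrounding medium. What does a continuum model do to the barrier? Going from the gas phase to a conductor-like polarizable continuum model of acetonitrile at B3LYP-D3(BJ)/def2-SVP, in electronic energy, raises the barrier, counted from the separated molecules, by 1.7 kcal/mol, and going from the gas phase to the SMD (solvation model based on density) continuum model of acetonitrile at B3LYP-D3(BJ)/def2-SVP, in electronic energy, raises the barrier, counted from the separated molecules, by 2.3 kcal/mol. For the other solvent, going from the gas phase to a conductor-like polarizable continuum model of toluene at B3LYP-D3(BJ)/def2-SVP, in electronic energy, moves the barrier, counted from the separated molecules, by 0.9 kcal/mol, which counts as about the same, and going from the gas phase to the SMD (solvation model based on density) continuum model of toluene at B3LYP-D3(BJ)/def2-SVP, in electronic energy, raises the barrier, counted from the separated molecules, by 2.1 kcal/mol.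

Where does the step lead? The step shows a reaction energy of -87.2 kcal/mol in electronic energy between the minima at the two ends of the path at ωB97M-V/def2-TZVP//B3LYP-D3(BJ)/def2-SVP in the gas phase. It also shows a reaction energy of -81.9 kcal/mol in electronic energy between the minima at the two ends of the path at B3LYP-D3(BJ)/def2-SVP in the gas phase.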